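`C[Si](C)(C)/[CH:1]=[CH:4]\[CH:3]=[CH2:6].C[C:9]#[C:7]C#N`

A student asks: what does putting a trimethylsilyl group in place of a methoxy group on C1 of the diene do to the barrier of this cycloaddition with the cyano alkyne?

Start with what the drawings show. The trimethylsilyl reaction is `C[Si](C)(C)/[CH:1]=[CH:4]\[CH:3]=[CH2:6].C[C:9]#[C:7]C#N>>C[Si](C)(C)[C@@H:1]1[CH:4]=[CH:3][CH2:6][C:7](C#N)=[C:9]1C`, and the methoxy reaction is `CO/[CH:1]=[CH:4]\[CH:3]=[CH2:6].C[C:9]#[C:7]C#N>>CO[C@H:1]1[CH:4]=[CH:3][CH2:6][C:7](C#N)=[C:9]1C`. The alkyne `C[C:9]#[C:7]C#N` is the same in both: C7 carries the cyano group and C9 carries a methyl group. Two bonds form, C1-C9 and C6-C7. The group that differs stands directly on C1, an atom that gains a bond. C1-C4 and C3-C6 drop to single bonds, C7-C9 drops from a triple to a double bond, and C3-C4 rises to a double bond in the drawn product, `CC1=C(C#N)CC=C[C@H]1[Si](C)(C)C`, which holds a ring of six carbons.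

What would one expect from these structures alone? The forecaster reasoned from the drawings before any calculation. The forecaster thought that a large trimethylsilyl group would press against the hydrogen on C6 and the methyl on C9. The forecaster thought that a small methoxy group could turn its methyl away. The forecaster argued that an alkyne with a cyano group should react best with an electron-rich diene, and that an oxygen lone pair should raise the diene's frontier orbital more strongly than silicon could. The forecaster concluded that the methoxy member would have the lower barrier, and it guessed a definite size for the gap.

A word on the energies: unless something else is named, barriers are counted from the separated molecules and given in electronic energy, in the gas phase, at ωB97M-V/def2-TZVP//B3LYP-D3(BJ)/def2-SVP. The blind forecast that the methoxy member would have the lower barrier does not hold: the barrier in electronic energy above the separated molecules at ωB97M-V/def2-TZVP//B3LYP-D3(BJ)/def2-SVP in the gas phase for the trimethylsilyl member, 24.0 kcal/mol, is lower than that for the methoxy member, 25.3 kcal/mol. On the size of the gap: the blind forecast of 5.0 kcal/mol for the gap by which the methoxy member would lie below the other, both barriers taken in electronic energy above the separated molecules at ωB97M-V/def2-TZVP//B3LYP-D3(BJ)/def2-SVP in the gas phase, came out 6.3 kcal/mol too large. Read from the trimethylsilyl member's side, the barrier in electronic energy above the separated molecules at ωB97M-V/def2-TZVP//B3LYP-D3(BJ)/def2-SVP in the gas phase of the trimethylsilyl member lies 1.3 kcal/mol below that of the methoxy member. The same two barriers exist at the level of the geometries too, where the barrier in electronic energy above the separated molecules at B3LYP-D3(BJ)/def2-SVP in the gas phase for the methoxy member, 20.1 kcal/mol, is higher than that for the trimethylsilyl member, 18.3 kcal/mol.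

Now look at the transition states, where the reacting atoms form a ring of six atoms. A word on the terms that come next: by bond order is meant the Wiberg bond order in the IAO basis, by charge the IAO charge, at B3LYP-D3(BJ)/def2-SVP. For their place on the path, the transition state is early in both members.

The changed group stands on C1. The next thing to ask is what charge that carbon carries as C1-C9 forms. There, the charge on C1 at the transition state of the trimethylsilyl member, -0.39 e, is more negative than that at the transition state of the methoxy member, 0.09 e. The other forming bond is C6-C7, and C6 shows -0.25 e on C6 at the transition state of the methoxy member, beside -0.23 e on C6 at the transition state of the trimethylsilyl member. For the overall progress, the two members are about the same in the mean share of their change in bond order that the two forming bonds have made and the charge on C7, all at the transition state.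

How evenly do the two bonds change? The synchronicity at the transition state of the methoxy member, 0.91, is larger than that at the transition state of the trimethylsilyl member, 0.78. And where does the step end? The reaction energy in electronic energy between the separate, relaxed molecules of the two sides at ωB97M-V/def2-TZVP//B3LYP-D3(BJ)/def2-SVP in the gas phase for the trimethylsilyl member, -66.8 kcal/mol, is lower than that for the methoxy member, -59.6 kcal/mol.

One atom remains, C9, the other end of C1-C9: the charge on C9 at the transition state of the methoxy member, -0.01 e, is more negative than that at the transition state of the trimethylsilyl member, 0.03 e. Does the charge on C9 go along with the barrier in this pair?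

In this pair the lower barrier in electronic energy above the separated molecules at ωB97M-V/def2-TZVP//B3LYP-D3(BJ)/def2-SVP in the gas phase goes with the more positive charge on C9 at the transition state.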